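Before you do anything else, look at what sits on the reacting atoms. In the diene `Cl/[CH:2]=[CH:5]/[CH:4]=[CH2:7]` the chlorine stands on C2, at one end of the four-carbon chain, and C7 at the other end is a bare methylene. In its partner `CC(=O)[C:3](C)=[CH2:9]` the alkene carbon C3 bears both a methyl group and an acetyl group, while C9 is a bare methylene. So each molecule has one substituted end and one plain end.

How can they join? There are two ways. On the ortho paths C7-C9 forms and C2-C3 forms, as in `Cl/[CH:2]=[CH:5]/[CH:4]=[CH2:7].CC(=O)[C:3](C)=[CH2:9]>>CC(=O)[C@@:3]1(C)[C@H:2](Cl)[CH:5]=[CH:4][CH2:7][CH2:9]1`. On the meta paths C7-C3 forms and C2-C9 forms, as in `Cl/[CH:2]=[CH:5]/[CH:4]=[CH2:7].CC(=O)[C:3](C)=[CH2:9]>>CC(=O)[C@@:3]1(C)[CH2:7][CH:4]=[CH:5][C@H:2](Cl)[CH2:9]1`. Either way a six-membered carbon ring closes, with C3 as its quaternary carbon. In every case C4-C5 rises to a double bond, while C7-C4, C5-C2 and C3-C9 each drop to a single bond. Each connection also goes by two names, exo and endo, with the same bonds changing. That gives you four paths: exo ortho, exo meta, endo meta and endo ortho.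

What should the structures alone lead you to expect? The forecaster reasoned that the chlorine would act as a weak donor through its lone pair. It expected C7 to be the most nucleophilic end of the diene. It expected C9 to be the most electrophilic carbon of the partner, since the carbonyl would drain density from that end. The best match should then be C7 to C9, with C2 going to C3. The forecaster expected that the ortho paths would lie below the meta paths. The forecaster argued that the acetyl carbonyl could interact with the developing diene orbitals on an endo approach. The forecaster expected that the endo path would lie below the exo path within each pair.

Energies are given in electronic energy at ωB97M-V/def2-TZVP//B3LYP-D3(BJ)/def2-SVP in the gas phase, unless something else is named, and a barrier is counted from the separated molecules. The sequence of the four paths: the blind forecast that the barriers would rise in the order the endo ortho path, the exo ortho path, the endo meta path and the exo meta path holds as far as the calculation tells them apart: in rising order of the barrier in electronic energy above the separated molecules at ωB97M-V/def2-TZVP//B3LYP-D3(BJ)/def2-SVP in the gas phase: the exo ortho path, 17.4 kcal/mol, and the endo ortho path, 17.5 kcal/mol, about the same; the endo meta path, 19.6 kcal/mol, and the exo meta path, 19.6 kcal/mol, about the same.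

What do the four transition states look like? Bond orders are Wiberg bond orders in the IAO basis, at B3LYP-D3(BJ)/def2-SVP. Start with the exo ortho path, which shows lengths of 2.03 Å for C7-C9 and 2.62 Å for C2-C3 at the transition state of the exo ortho path. At the transition state of the exo ortho path, C2-C3 is less advanced than C7-C9, and on average the two forming bonds stand at 35% of their change in bond order at the transition state of the exo ortho path.

Now turn to the exo meta path, where the partners join the other way round. Its saddle point has lengths of 2.44 Å for C7-C3 and 2.10 Å for C2-C9 at the transition state of the exo meta path. At the transition state of the exo meta path, C2-C9 is further along than C7-C3, and on average the two forming bonds stand at 35% of their change in bond order at the transition state of the exo meta path.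

Stay with the meta connection and change the name to endo. C7-C3 at the transition state of the endo meta path, 2.45 Å, is longer than C2-C9, 2.10 Å. C2-C9 is further along than C7-C3 at the transition state of the endo meta path, and on average the two forming bonds stand at 35% of their change in bond order at the transition state of the endo meta path.

That leaves the endo ortho path. C2-C3 at the transition state of the endo ortho path, 2.66 Å, is longer than C7-C9, 2.01 Å. At the transition state of the endo ortho path, C2-C3 is less advanced than C7-C9, and on average the two forming bonds stand at 34% of their change in bond order at the transition state of the endo ortho path.

Back to the energies, and first to the two ortho paths. The barrier in electronic energy above the separated molecules at ωB97M-V/def2-TZVP//B3LYP-D3(BJ)/def2-SVP in the gas phase of the exo ortho path and that of the endo ortho path lie 0.1 kcal/mol apart, which counts as about the same. The exo ortho path and the endo ortho path lie too close to name a winner.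

Next, set the exo ortho path beside each meta path. The barrier in electronic energy above the separated molecules at ωB97M-V/def2-TZVP//B3LYP-D3(BJ)/def2-SVP in the gas phase of the exo ortho path lies 2.2 kcal/mol below that of the endo meta path. Within the exo pair, the barrier in electronic energy above the separated molecules at ωB97M-V/def2-TZVP//B3LYP-D3(BJ)/def2-SVP in the gas phase of the exo ortho path lies 2.2 kcal/mol below that of the exo meta path. Over the whole series the calculation has a range of 2.2 kcal/mol between the lowest and the highest value of the barrier in electronic energy above the separated molecules at ωB97M-V/def2-TZVP//B3LYP-D3(BJ)/def2-SVP in the gas phase in the series.

And the products? The exo ortho path comes to a reaction energy of -44.6 kcal/mol in electronic energy between the separate, relaxed molecules of the two sides at ωB97M-V/def2-TZVP//B3LYP-D3(BJ)/def2-SVP in the gas phase on the exo ortho path. The exo meta path has a reaction energy of -45.5 kcal/mol in electronic energy between the separate, relaxed molecules of the two sides at ωB97M-V/def2-TZVP//B3LYP-D3(BJ)/def2-SVP in the gas phase on the exo meta path. The endo meta path shows a reaction energy of -44.7 kcal/mol in electronic energy between the separate, relaxed molecules of the two sides at ωB97M-V/def2-TZVP//B3LYP-D3(BJ)/def2-SVP in the gas phase on the endo meta path. For the endo ortho path the figure is a reaction energy of -44.2 kcal/mol in electronic energy between the separate, relaxed molecules of the two sides at ωB97M-V/def2-TZVP//B3LYP-D3(BJ)/def2-SVP in the gas phase on the endo ortho path.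

Where on the way do the saddle points stand? The transition state is early in all four paths.

And how evenly do the two new bonds share the work? In rising order of the synchronicity at the transition state: the endo ortho path, 0.55; the exo ortho path, 0.62; the endo meta path, 0.75, and the exo meta path, 0.78, about the same.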